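Which bonds have to be made and broken in `COc1ccc([C:9]2=[CH:3][C@H:6](C)[S:2](=O)(=O)[CH2:1]2)cc1>>COc1ccc([C:9](/[CH:3]=[CH:6]\C)=[CH2:1])cc1.O=[S:2]=O`?

The step drawn here, read from left to right, is a cheletropic loss of sulfur dioxide from a 3-sulfolene to a diene.

Two bonds break: C6-S2 and C1-S2. The other three changes lie along the carbon chain C1, C9, C3, C6. C6-C3 rises to a double bond, C9-C1 rises to a double bond, and C3-C9 drops to a single bond.

What is the reactant? It is a neutral five-membered ring made of C9, C3, C6, S2 and C1. The ring holds one carbon-carbon double bond, between C9 and C3. S2 stands between C6 and C1, and these two ring bonds are the ones that break. Two oxygen atoms are doubly bonded to S2, which carries nothing else.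

What sits at the reacting atoms? C9 bears a para-methoxyphenyl ring. C3 carries one hydrogen. C6 carries one hydrogen and a methyl group, and it is the one stereocentre of the reactant. C1 is a methylene carbon with two hydrogens.

What comes out? The five-membered ring is gone, and two molecules stand in its place. One is sulfur dioxide, made of S2 and its two oxygen atoms. The other is an open-chain diene. In it, C1 is a terminal methylene, C9 bears the para-methoxyphenyl ring, and C6 is a doubly bonded carbon with its hydrogen and methyl group. As drawn, the methyl group and C9 stand cis across the C3-C6 double bond.

The geometries come from B3LYP-D3(BJ)/def2-SVP; the barriers, electronic energies in the gas phase, count from the reactant at its lowest located minimum. 36.5 kcal/mol at M06-2X/def2-TZVP, 38.6 kcal/mol at ωB97M-V/def2-TZVP: this step's barrier moves by +2.1 kcal/mol between the two. Among the 477 steps of its class computed alike the median move is +2.1 kcal/mol; between +1.7 kcal/mol and +2.7 kcal/mol lie eight of ten: this step lies inside that span. A next step of this class computed alike: its barrier at M06-2X/def2-TZVP plus the class's median, give or take 0.6 kcal/mol, is what to expect at ωB97M-V/def2-TZVP: it held in eight of ten or more of these steps. For this step the sum is 38.6 kcal/mol and the barrier at ωB97M-V/def2-TZVP 38.6 kcal/mol: 0.0 kcal/mol apart, within the allowance.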